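`C[C:6](=O)[O:7]/[CH:5]=[CH:2]\[CH:1]=[N:9]\Cc1ccccc1`

N9-C6 is the bond to be made and O7-C6 the bond to be broken in `C[C:6](=O)[O:7]/[CH:5]=[CH:2]\[CH:1]=[N:9]\Cc1ccccc1>>C[C:6](=O)[N:9](Cc1ccccc1)/[CH:1]=[CH:2]\[CH:5]=[O:7]`. On the left, C6 is the carbonyl carbon of the acyl group and is bonded to O7. O7 is bonded to C5, at the end of a chain that runs through C2 and C1 to the imine nitrogen N9, which carries the benzyl group. On the right, the acyl group is bonded to N9, and O7 is the oxygen of an aldehyde at C5.

The chain between them changes its bonds too. C1-C2 rises to a double bond and C5-O7 rises to a double bond, while N9-C1 drops to a single bond and C2-C5 drops to a single bond.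

The step drawn here, read from left to right, is a 1,5-shift of an acyl group from oxygen to nitrogen.

The saddle point of this step and the minima on both sides were optimised at B3LYP-D3(BJ)/def2-SVP, and each other level named below is a single point on those geometries. Three questions stay open. How high is the barrier at each level, what does the reaction energy come to at each, and how large is the gap between the barrier at a single-point level and the barrier at the geometry's own level?

Take the barrier. The level is B3LYP-D3(BJ)/def2-SVP in the gas phase and the energies are given in electronic energy, unless something else is named; a barrier is counted from the reactant at its lowest located minimum. For the saddle point of this step, the calculation arrives at an 11.0 kcal/mol barrier in electronic energy above the reactant at its lowest located minimum at B3LYP-D3(BJ)/def2-SVP in the gas phase. Those structures, taken to a single point with a second basis set, carry an 11.7 kcal/mol barrier in electronic energy above the reactant at its lowest located minimum at B3LYP-D3(BJ)/6-31G(d)//B3LYP-D3(BJ)/def2-SVP in the gas phase. With a third basis set, they carry a 13.4 kcal/mol barrier in electronic energy above the reactant at its lowest located minimum at B3LYP-D3(BJ)/def2-TZVP//B3LYP-D3(BJ)/def2-SVP in the gas phase.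

How do the two ends of the step stand against each other? The answer begins with a reaction energy in electronic energy between the separate, relaxed molecules of the two sides at B3LYP-D3(BJ)/def2-SVP in the gas phase that comes to -8.5 kcal/mol. The second basis set gives a reaction energy in electronic energy between the separate, relaxed molecules of the two sides at B3LYP-D3(BJ)/6-31G(d)//B3LYP-D3(BJ)/def2-SVP in the gas phase that comes to -7.2 kcal/mol. The third basis set, in turn, gives a reaction energy in electronic energy between the separate, relaxed molecules of the two sides at B3LYP-D3(BJ)/def2-TZVP//B3LYP-D3(BJ)/def2-SVP in the gas phase that comes to -5.8 kcal/mol.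

How large is the gap for the barrier at each single-point level? Set against B3LYP-D3(BJ)/def2-SVP, B3LYP-D3(BJ)/6-31G(d)//B3LYP-D3(BJ)/def2-SVP moves the barrier, counted from the reactant at its lowest located minimum, by 0.7 kcal/mol, which counts as about the same, both in electronic energy in the gas phase. Then comes the remaining level. Set against B3LYP-D3(BJ)/def2-SVP, B3LYP-D3(BJ)/def2-TZVP//B3LYP-D3(BJ)/def2-SVP raises the barrier, counted from the reactant at its lowest located minimum, by 2.5 kcal/mol, both in electronic energy in the gas phase.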